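In `FC(F)(F)[C:3]#[N+:2][S-:5].C[C:1](c1cccnc1)=[CH2:7]>>C[C@:1]1(c2cccnc2)[C:3](C(F)(F)F)=[N:2][S:5][CH2:7]1` two bonds have to be made, C3-C1 and S5-C7. What gives way is bond order, in two places: the triple bond C3-N2 becomes a double bond, and C1-C7 drops to a single bond. The step drawn here, read from left to right, is a 1,3-dipolar cycloaddition of a nitrile sulfide to an alkene.

The nitrile sulfide is a chain of three heavy atoms, C3, N2 and S5. C3 bears the trifluoromethyl group and carries its triple bond to N2. The structure has a formal positive charge on N2 and a formal negative charge on S5, and the nitrogen-sulfur bond is drawn single on both sides of the arrow. The alkene has a double bond between two different carbons. C1 is the internal one: it bears a methyl group and a pyridine ring, joined through the ring carbon meta to the ring nitrogen. C7 is the terminal methylene, with its two hydrogens. The ring nitrogen, the methyl group and the trifluoromethyl group appear in none of the bond changes.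

What is new in the product is a five-membered ring of C1, C3, N2, S5 and C7, with sulfur and nitrogen adjacent, and the formal charges are gone. The carbon end of the nitrile sulfide has joined the substituted alkene carbon, and the sulfur end has joined the methylene. C1 is now a quaternary stereocentre, drawn as one enantiomer, bearing the methyl group, the pyridine ring, C3 and C7.

On geometries from B3LYP-D3(BJ)/def2-SVP throughout: electronic energies in the gas phase, with barriers from the complex of the two partners. Counted from the separated molecules this step's barrier at B3LYP-D3(BJ)/def2-SVP is 0.9 kcal/mol: the two first bind to a complex 9.1 kcal/mol below them, and it is from that complex that the climb to the saddle point starts; so the barriers here count from it. The depth of the complex is no sharp number here: in a double-zeta basis close partners borrow each other's basis functions, and that lowers both the complex and the transition state by a few kcal/mol against the separated molecules. This step's barrier reads 10.0 kcal/mol at B3LYP-D3(BJ)/def2-SVP and 10.7 kcal/mol at B3LYP-D3(BJ)/def2-TZVP, a move by +0.7 kcal/mol. The 667 steps of its class computed alike show +0.7 kcal/mol in the median for that change, eight of ten between +0.1 kcal/mol and +1.1 kcal/mol: this step lies inside that span. In eight of ten or more of these steps the class's median, added to the barrier at B3LYP-D3(BJ)/def2-SVP, gave the barrier at B3LYP-D3(BJ)/def2-TZVP to within 0.6 kcal/mol: on a next step of the class computed alike allow for that much. For this step the sum is 10.7 kcal/mol and the barrier at B3LYP-D3(BJ)/def2-TZVP 10.7 kcal/mol: 0.0 kcal/mol apart, within the allowance; with nothing added the two barriers lie 0.7 kcal/mol apart; this step is one of the 667 steps counted.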